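What the forecaster could see was the drawn reaction, `C#[C:4][C:9](C)(C[OH:8])[CH:3]=[O:2]>>C#[C:4][CH:3]([OH:2])[C:9]1(C)C[O:8]1`, the list of bonds that change, and the level and medium of the intended calculation; what it could not see was any computed energy, length or bond order. The structures themselves say a good deal. In `C#[C:4][C:9](C)([CH:3]=[O:2])C[OH:8]` the quaternary carbon C9 carries the alkynyl carbon C4, a methyl group, the aldehyde carbon C3 and a hydroxymethyl arm that ends in O8 and H8. In `C#[C:4][CH:3]([OH:2])[C:9]1(C)C[O:8]1` the alkynyl group stands on C3, O2 bears the former H8, and O8 is joined to C9 in a three-membered ring. Three bonds form, namely C3-C4, C9-O8 and O2-H8. Two bonds break, namely C9-C4 and O8-H8.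

The forecaster reasoned that the alkynyl shift, the proton transfer and the ring closure would all happen in a single step through a cyclic array of atoms. It reasoned that such a step, with neither acid nor base to assist, should demand a lot of energy. The carbonyl group was expected to be strongly distorted, and the proton was expected to travel in a geometrically awkward ring. For the geometry, the forecaster thought that the push of O8 onto C9 would trail the alkynyl shift, so that C9-O8 should be only partly made at the saddle point. The proton was expected to lie roughly midway between the two oxygen atoms. The forecaster judged that making and breaking would be roughly balanced across the changes, so that the transition state should be central.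

The optimised saddle point, in which the reacting atoms form a ring of six, has a single imaginary frequency of 410i cm-1. On the epoxide side it shows C9-O8 at 2.10 Å at the transition state, and the forecast of 2.05 Å for C9-O8 was 0.05 Å too short, which counts as a hit. The proton is the next question. The calculation places O2-H8 at 1.49 Å, beside O8-H8 at 1.06 Å. The forecast of 1.25 Å for O2-H8 was 0.24 Å too short. The migrating carbon is found with C3-C4 at 1.54 Å and C9-C4 at 2.07 Å.

How far has each bond come? A convention is needed at this point: the bond orders are of Wiberg's kind, in the IAO basis and the charges are IAO charges, at B3LYP-D3(BJ)/def2-SVP. For the carbon shift, C3-C4 has made 83% of its change in bond order at the transition state, and C9-C4 has made 78% of its change in bond order. For the ring closure, C9-O8 has made 25% of its change in bond order. For the proton, O2-H8 has made 26% of its change in bond order, and O8-H8 has made 26% of its change in bond order. As to sequence, along the path C9-O8 lags behind C3-C4, and along the path O2-H8 and O8-H8 change together. On average the several forming and breaking bonds stand at 48% of their change in bond order at the transition state. Regarding the place of the saddle point on the path, the blind forecast that the transition state would be central holds: the saddle point is central.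

There remains the energy, with its own convention: unless something else is named, an energy here is an electronic energy at ωB97M-V/def2-TZVP on geometries from B3LYP-D3(BJ)/def2-SVP in the gas phase, and a barrier is counted from the minimum at the reactant end of the path. The product side comes out with a reaction energy of 18.7 kcal/mol in electronic energy between the minima at the two ends of the path at ωB97M-V/def2-TZVP//B3LYP-D3(BJ)/def2-SVP in the gas phase. Across the three functionals, the barrier in electronic energy above the minimum at the reactant end of the path in the gas phase, always with the saddle point and the minima on both sides as optimised at B3LYP-D3(BJ)/def2-SVP, comes to 69.3 kcal/mol at B3LYP-D3(BJ)/def2-SVP, 72.8 kcal/mol at M06-2X/def2-TZVP and 71.3 kcal/mol at ωB97M-V/def2-TZVP. Set against the last of these values, the blind forecast of 52.0 kcal/mol for the barrier in electronic energy above the minimum at the reactant end of the path at ωB97M-V/def2-TZVP//B3LYP-D3(BJ)/def2-SVP in the gas phase was 19.3 kcal/mol too low.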